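`C[N:3]=[O:6].[H]/N=[C:9](\C)[O:2]C`

The forecaster pictured a four-centre exchange, in which the nitroso group would add across the carbon-oxygen single bond of the other molecule. As drawn, C9-O6 forms, O2-N3 forms and C9-O2 breaks, while N3-O6 drops to a single bond. The reacting atoms make up a ring of four atoms at the transition state.

The forecaster reasoned that the polarity of the two molecules should help the pairing. It thought that C9 would welcome an incoming nucleophilic oxygen, and that the lone pairs of O2 could donate to N3 as the nitrogen-oxygen pi bond opened. The forecaster argued that a four-membered ring with partial bonds at every corner should nevertheless be costly. A carbon-oxygen sigma bond and a nitrogen-oxygen pi bond would have to be given up while the new bonds were still incomplete. The forecaster concluded that the barrier should lie above that of a simple addition. For the geometry, both carbon-oxygen contacts at C9 were expected to be stretched to partial bonds, and the forming contact was expected to be the longer of the two. The forecaster judged that bond making and bond breaking at C9 would be close to balance and that the reaction energy would be small. It inferred that the transition state should stand in the middle of the path.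

To fix the names, partner A is `C[N:3]=[O:6]`, which bears N3 and O6, and partner B is `[H]/N=[C:9](\C)[O:2]C`, which bears O2 and C9. The geometry of the saddle point comes first. The optimised structure has C9-O6 at 1.84 Å at the transition state, against C9-O6 at 1.36 Å at the product end of the path. For this forming contact, the blind forecast of 1.95 Å for C9-O6 at the transition state was 0.11 Å too long, which counts as a hit. The bond that C9 gives up starts with C9-O2 at 1.35 Å at the reactant end of the path, and the saddle point shows C9-O2 at 1.88 Å at the transition state. The forecast of 1.85 Å for C9-O2 was 0.03 Å too short, which counts as a hit. The third changing bond of the ring appears with O2-N3 at 1.80 Å. The saddle point carries a single imaginary frequency of 645i cm-1, and within that mode C9-O6 makes up 46% of the stretching of the three forming and breaking bonds in the imaginary mode.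

How far has each bond come at this point? For what comes next, charges are IAO charges and bond orders are Wiberg bond orders in the IAO basis, at B3LYP-D3(BJ)/def2-SVP. In the calculation, C9-O2 has made 61% of its change in bond order at the transition state, and C9-O6 has made 39% of its change in bond order. By this measure, bond breaking at C9 runs ahead of bond making, where the forecaster had expected the two to be close to balance. For the contact between the methoxy oxygen and the nitroso nitrogen, O2-N3 has made 53% of its change in bond order. The nitroso bond itself is found with a bond order of 1.34 for N3-O6. Over the ring, on average the three forming and breaking bonds stand at 51% of their change in bond order, and the analysis assigns a synchronicity of 0.88 at the transition state. On the place of the saddle point along the path, the blind forecast that the transition state would be central holds: this is a central transition state.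

What does the ring cost? Here the convention has to be fixed: energies are given in electronic energy at ωB97M-V/def2-TZVP//B3LYP-D3(BJ)/def2-SVP in the gas phase, unless something else is named, and a barrier is counted from the complex of the two partners. A split of the energy at the saddle point into the two partners is available. By that split, the electronic distortion energy of partner B at B3LYP-D3(BJ)/def2-SVP in the gas phase, 58.3 kcal/mol, is larger than that of partner A, 6.8 kcal/mol. Against these costs stands an electronic interaction energy of -2.2 kcal/mol between the two distorted partners at the transition state at B3LYP-D3(BJ)/def2-SVP in the gas phase. The product end of the path is reached with a reaction energy in electronic energy between the minima at the two ends of the path at ωB97M-V/def2-TZVP//B3LYP-D3(BJ)/def2-SVP in the gas phase that comes to 11.0 kcal/mol. At this level, the step is more uphill than the forecast of a small reaction energy suggested. The climb to the saddle point comes out as a 74.1 kcal/mol barrier in electronic energy above the complex of the two partners at ωB97M-V/def2-TZVP//B3LYP-D3(BJ)/def2-SVP in the gas phase. With regard to that height, the blind forecast of 36.0 kcal/mol for the barrier in electronic energy above the complex of the two partners at ωB97M-V/def2-TZVP//B3LYP-D3(BJ)/def2-SVP in the gas phase was 38.1 kcal/mol too low.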